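Which bonds have to be made and broken, and between which named atoms, in `C[C@@H:3](c1ccoc1)[OH:9].C1CC[C:1](=[O:2])C1>>C[C:3](c1ccoc1)=[O:9].C1CC[CH:1]([OH:2])C1`? Two bonds form, H3-C1 and H9-O2, and two break, H3-C3 and O9-H9.

Which molecules carry these atoms? On the left stand `C[C@H](O)c1ccoc1`, a secondary alcohol with a furan ring, and `O=C1CCCC1`, which is cyclopentanone, a ketone with a ring of five carbon atoms. On the right stand `CC(=O)c1ccoc1`, a ketone with the same furan ring, and `OC1CCCC1`, which is cyclopentanol.

The step drawn here, read from left to right, is an uncatalysed transfer of two hydrogens from an alcohol to a carbonyl group.

What sits on the carbon that carries the alcohol group? C3 bears four different groups as drawn: a methyl group, the furan ring, the hydroxy group made up of O9 and H9, and H3 itself. It is a stereocentre in the alcohol. The furan ring is joined to C3 through a ring carbon, and one further ring carbon stands between that atom and the ring oxygen.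

What sits on the carbonyl carbon of the partner? C1 carries O2 by a double bond and is joined to two methylene groups of its ring. The ring bears no further group, and both neighbours of C1 are alike as drawn.

Where does each hydrogen go? H3 passes from carbon to carbon, from C3 to C1. H9 passes from oxygen to oxygen, from O9 to O2. The two hydrogens thus travel between the same two molecules, in the same step and in the same direction.

What becomes of the two carbon-oxygen bonds? C3-O9 rises to a double bond, and C3 ends up as a carbonyl carbon that holds the methyl group and the furan ring. C1-O2 drops to a single bond, and C1 ends up bearing the former H3, the hydroxy group of O2 and the former H9, and its two ring methylene groups.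

What stays as drawn? The methyl group, the bonds of the furan ring and the carbon skeleton of the five-membered ring appear unchanged on both sides of the arrow.

A bond's progress is the share made of its change in Wiberg bond order from end to end of the path; the energies, electronic, in the gas phase, at B3LYP-D3(BJ)/def2-SVP, count from the complex of the two partners. This step's barrier is 32.2 kcal/mol and its reaction energy +1.5 kcal/mol. The saddle point in numbers: H3-C1 1.33 Å (bond order 0.46), H9-O2 1.21 Å (bond order 0.42), H3-C3 1.35 Å (bond order 0.44) and O9-H9 1.18 Å (bond order 0.45). The 40 steps of its class, computed alike, have a median of 51% for how far the four forming and breaking bonds have come at the saddle point, and eight of ten lie between 47% and 54%; here it is 50% on the mean: this step lies inside that span. Of these steps the half with a reaction energy of +5.8 kcal/mol or under has its saddle points at a median of 50%, the other half at 53%: in this class the bonds have come less far at the saddle points of the less uphill steps; this step is of the less uphill half. Three classes computed alike, in the order of their median reaction energies, each with that median and with the median of how far the bonds have come at its saddle points: a 1,3-dipolar cycloaddition of a nitrile oxide to an alkene, 1,474 steps: -34.6 kcal/mol, 26%; a 4 pi electrocyclic ring closure of a pentadienyl cation, 55 steps: -19.9 kcal/mol, 29%; this step's class, 40 steps: +5.8 kcal/mol, 51%. In this step's class the bonds have come within 4 points of the class's median in eight of ten or more of the steps: so much to allow for on a next step of the class; less far the less uphill that next step is. At the more reliable ωB97M-V/def2-TZVP the median reaction energy for the 1,3-dipolar cycloaddition of a nitrile oxide to an alkene would be about -45 kcal/mol in place of -34.6 kcal/mol.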